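Here is the step on the board, and I want you to look at it before anyone tells you a single number: `CC(C)C[CH2:3][CH2:7][Se@@:4](C)=[O:2]>>CC(C)C[CH:3]=[CH2:7].C[Se:4][OH:2]`

The step drawn here, read from left to right, is a selenoxide syn elimination.

What comes to mind when you have only those structures in front of you? The forecaster thought that O2 would act as an internal base and take H3 from C3.

Now read the drawing with me. Se4 carries a methyl group and the oxygen O2, C7 joins Se4 to C3, and C3 bears the isobutyl group and H3. H3-C3 and C7-Se4 break, H3-O2 forms, Se4-O2 drops to a single bond, and C3-C7 rises to a double bond.

What made the step look easy? The forecaster reasoned that the oxygen on selenium would be strongly basic. It reasoned that O2 would start close to H3 and that little reorganisation would be needed. It argued that the selenium-carbon bond would be long and weak and that selenium would readily accept the electron pair.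

How high would the climb be, then? The forecaster judged that nothing in the chain would activate the step. It expected the terminal double bond to give only a small stabilising effect. The forecaster concluded that the barrier would be the one of an unactivated alkyl selenoxide.

And what would the transition state look like? The forecaster pictured H3 roughly midway between C3 and O2. It expected H3-C3 to be stretched well beyond its normal length. It expected H3-O2 to be somewhat longer than a finished hydroxyl bond. The forecaster reasoned that bond making and bond breaking would stand at matching stages and that the transition state would be central.

Now you put the structures aside and open the calculation, taking the bonds one at a time. What happens to the hydrogen on the carbon side? The optimised structures have H3-C3 measuring 1.10 Å at the reactant end of the path and H3-C3 measuring 1.31 Å at the transition state. The forecast of 1.35 Å for H3-C3 came out 0.04 Å too long, which counts as a hit.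

What about the oxygen side? The path ends with H3-O2 measuring 0.98 Å at the product end of the path, and its saddle point has H3-O2 measuring 1.30 Å at the transition state. For this forming bond, the forecast of 1.28 Å for H3-O2 came out 0.02 Å too short, which counts as a hit.

Then comes the selenium side, with C7-Se4 measuring 2.01 Å at the reactant end of the path and C7-Se4 measuring 2.50 Å at the transition state. The four atoms that lie around the reacting carbons give an angle H3-C3-C7-Se4 of 4° at the transition state.

How far has each bond come at that point? For this you need a measure, so here it is. Charges are IAO charges and bond orders are Wiberg bond orders in the IAO basis, at B3LYP-D3(BJ)/def2-SVP. The saddle point shows an H3-O2 bond order of 0.39 at the transition state, an H3-C3 bond order of 0.49 and a C7-Se4 bond order of 0.45. Between the two carbons you find a C3-C7 bond order of 1.35. Put as progress, H3-O2 stands at 47% of its change in bond order, H3-C3 stands at 48% of its change in bond order and C7-Se4 stands at 46% of its change in bond order. The three forming and breaking bonds have made 47% of their change in bond order on average. The blind forecast that the transition state would be central holds: the saddle point is central. The path has a single stage.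

Where do the charges sit? On selenium and oxygen you compare Se4 with a charge of 1.08 e at the reactant end of the path and O2 with a charge of -0.88 e with Se4 with a charge of 0.70 e at the transition state and O2 with a charge of -0.72 e. The migrating atom goes from H3 with a charge of 0.12 e at the reactant end of the path to H3 with a charge of 0.22 e at the transition state.

That leaves the energy of the step. What follows is electronic energy at ωB97M-V/def2-TZVP on geometries from B3LYP-D3(BJ)/def2-SVP in the gas phase wherever nothing else is named, with each barrier counted from the reactant at its lowest located minimum. From one side of the arrow to the other, the calculation has a 1.1 kcal/mol reaction energy in electronic energy between the separate, relaxed molecules of the two sides at ωB97M-V/def2-TZVP//B3LYP-D3(BJ)/def2-SVP in the gas phase.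

What happens once a continuum surrounds the molecule? Going from the gas phase to a conductor-like polarizable continuum model of acetonitrile at B3LYP-D3(BJ)/def2-SVP, in electronic energy, raises the barrier, counted from the reactant at its lowest located minimum, by 3.0 kcal/mol. And with the other solvent? Going from the gas phase to a conductor-like polarizable continuum model of toluene at B3LYP-D3(BJ)/def2-SVP, in electronic energy, raises the barrier, counted from the reactant at its lowest located minimum, by 1.6 kcal/mol.

Last comes the climb itself, method by method. On the geometries optimised at B3LYP-D3(BJ)/def2-SVP, the saddle point's and those of the minima on both sides, the barrier in electronic energy above the reactant at its lowest located minimum in the gas phase comes to 18.7 kcal/mol at B3LYP-D3(BJ)/def2-SVP, 20.6 kcal/mol at B3LYP/6-31G(d), 21.0 kcal/mol at B3LYP-D3(BJ)/6-31G(d), 25.5 kcal/mol at M06-2X/def2-TZVP and 26.4 kcal/mol at ωB97M-V/def2-TZVP. The blind forecast of 22.0 kcal/mol for the barrier in electronic energy above the reactant at its lowest located minimum at ωB97M-V/def2-TZVP//B3LYP-D3(BJ)/def2-SVP in the gas phase came out 4.4 kcal/mol too low.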